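`CS[C:3](=[S:9])[O:2][c:8]1cccc(-c2ccc(Br)cc2)c1`

C3 is the centre of the left-hand structure: it carries a methylsulfanyl group, a double bond to S9 and a single bond to O2, and O2 is bonded to C8, a ring carbon of the aryl group. That aryl ring has a para-bromophenyl group meta to C8, and the bromine stands on the outer ring, away from every bond that changes. The whole step as drawn: `CS[C:3](=[S:9])[O:2][c:8]1cccc(-c2ccc(Br)cc2)c1>>CS[C:3]([S:9][c:8]1cccc(-c2ccc(Br)cc2)c1)=[O:2]`. The step drawn here, read from left to right, is a 1,3 shift of an aryl group from oxygen to sulfur in O-aryl thiono compounds.

Reading the two sides against each other, C8-O2 breaks and C8-S9 forms, so the aryl group ends up on sulfur. O2-C3 rises to a double bond and C3-S9 drops to a single bond. The methylsulfanyl group stays on C3 on both sides.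

Open points for these notes: how high is the saddle point above the reactant, where does the product lie relative to the reactant, and how far do those two numbers differ from one level to the next?

The saddle point and the minima on both sides were optimised at B3LYP-D3(BJ)/def2-SVP, and each other level here is a single point on those structures. For these notes, energies are given in electronic energy at B3LYP-D3(BJ)/def2-SVP in the gas phase and a barrier is counted from the reactant at its lowest located minimum, unless something else is named. The climb to the saddle point comes out as a barrier that comes to 40.6 kcal/mol in electronic energy above the reactant at its lowest located minimum at B3LYP-D3(BJ)/def2-SVP in the gas phase. For the step as a whole, the calculation has a -13.5 kcal/mol reaction energy in electronic energy between the reactant and the product, each at its lowest located minimum at B3LYP-D3(BJ)/def2-SVP in the gas phase.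

Now the basis set changes while the functional stays. This single point gives a barrier that comes to 39.6 kcal/mol in electronic energy above the reactant at its lowest located minimum at B3LYP-D3(BJ)/6-31G(d)//B3LYP-D3(BJ)/def2-SVP in the gas phase. Product against reactant, it comes to a -13.3 kcal/mol reaction energy in electronic energy between the reactant and the product, each at its lowest located minimum at B3LYP-D3(BJ)/6-31G(d)//B3LYP-D3(BJ)/def2-SVP in the gas phase.

The next single point keeps the basis set of the optimisation and swaps the functional. Here the step shows a barrier that comes to 41.6 kcal/mol in electronic energy above the reactant at its lowest located minimum at PBE0-D3(BJ)/def2-SVP//B3LYP-D3(BJ)/def2-SVP in the gas phase. Its two ends are separated by a -13.6 kcal/mol reaction energy in electronic energy between the reactant and the product, each at its lowest located minimum at PBE0-D3(BJ)/def2-SVP//B3LYP-D3(BJ)/def2-SVP in the gas phase. Going from B3LYP-D3(BJ)/def2-SVP to PBE0-D3(BJ)/def2-SVP//B3LYP-D3(BJ)/def2-SVP, in electronic energy in the gas phase, moves the barrier, counted from the reactant at its lowest located minimum, by 1.0 kcal/mol: the two values count as about the same.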